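For the step `C[S@:7]([CH2:3][C:5](Cl)=[CH2:8])=[N:2]C(=O)C(F)F>>C[S:7][N:2](C(=O)C(F)F)[CH2:8][C:5](Cl)=[CH2:3]`, what does "the barrier" mean, and which numbers can be quoted for one and the same saddle point?

C8-N2 has to form and C3-S7 has to break. The step drawn here, read from left to right, is a [2,3] rearrangement of an allyl sulfilimine to an N-allyl sulfenamide. In the drawing of the reactant, the sulfur S7 carries a methyl group, the chain that begins at C3 and a double bond to N2, while N2 carries the difluoroacetyl group. The chain runs from C3 to C5, which bears the chlorine, and ends in the methylene carbon C8. On the product side, C5-C3 rises to a double bond, and C8-C5 and S7-N2 each drop to a single bond. The chain now hangs on N2 through C8, and S7 keeps its methyl group and its link to N2.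

How high is the saddle point above the reactant? How far does that number move with the kind of energy, with the method and with a continuum around the molecule?

Any answer needs a convention. Here the level is ωB97M-V/def2-TZVP//B3LYP-D3(BJ)/def2-SVP in the gas phase, energies are told in electronic energy and a barrier is measured from the reactant at its lowest located minimum, save where something else is named. For the step the calculation finds a barrier of 23.8 kcal/mol in electronic energy above the reactant at its lowest located minimum at ωB97M-V/def2-TZVP//B3LYP-D3(BJ)/def2-SVP in the gas phase.

The move away from the bare electronic energy begins with the zero-point term, which brings a barrier of 22.8 kcal/mol in electronic energy with zero-point energy above the reactant at its lowest located minimum at ωB97M-V/def2-TZVP//B3LYP-D3(BJ)/def2-SVP in the gas phase. The enthalpy of activation is the enthalpy of the transition state minus that of the reactant, with the vibrational and thermal terms included. Next in line stands a barrier of 22.6 kcal/mol in enthalpy above the reactant at its lowest located minimum at ωB97M-V/def2-TZVP//B3LYP-D3(BJ)/def2-SVP in the gas phase. Read at the method of the geometry, the barrier, counted from the reactant at its lowest located minimum, falls by 1.2 kcal/mol when enthalpy takes the place of electronic energy at B3LYP-D3(BJ)/def2-SVP in the gas phase.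

Free energy comes next, and the step has a barrier of 23.5 kcal/mol in free energy (harmonic, 1 atm) above the reactant at its lowest located minimum at ωB97M-V/def2-TZVP//B3LYP-D3(BJ)/def2-SVP in the gas phase. Read at the method of the geometry, the barrier, counted from the reactant at its lowest located minimum, moves by 0.3 kcal/mol when free energy (harmonic, 1 atm) takes the place of electronic energy at B3LYP-D3(BJ)/def2-SVP in the gas phase: the two values count as about the same. Another standard state gives a barrier of 23.5 kcal/mol in free energy (harmonic, 1 M) above the reactant at its lowest located minimum at ωB97M-V/def2-TZVP//B3LYP-D3(BJ)/def2-SVP in the gas phase. The low modes treated after Grimme give a barrier of 23.2 kcal/mol in free energy (low modes after Grimme, 1 atm) above the reactant at its lowest located minimum at ωB97M-V/def2-TZVP//B3LYP-D3(BJ)/def2-SVP in the gas phase. With both changes in place, the calculation arrives at a barrier of 23.2 kcal/mol in free energy (low modes after Grimme, 1 M) above the reactant at its lowest located minimum at ωB97M-V/def2-TZVP//B3LYP-D3(BJ)/def2-SVP in the gas phase.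

Now the kind of energy stays fixed and the method changes. Keeping the structures of the saddle point and of the minima on both sides as B3LYP-D3(BJ)/def2-SVP gave them, the barrier in electronic energy above the reactant at its lowest located minimum in the gas phase is 13.4 kcal/mol at B3LYP-D3(BJ)/def2-SVP, 19.9 kcal/mol at M06-2X/6-311+G(d,p), 20.5 kcal/mol at PBE0-D3(BJ)/def2-TZVP, 18.9 kcal/mol at ωB97X-D/def2-SVP and 23.8 kcal/mol at ωB97M-V/def2-TZVP. Set against the method of the geometry, going from B3LYP-D3(BJ)/def2-SVP to M06-2X/6-311+G(d,p)//B3LYP-D3(BJ)/def2-SVP, in electronic energy in the gas phase, raises the barrier, counted from the reactant at its lowest located minimum, by 6.5 kcal/mol. The second comparison runs the same way: going from B3LYP-D3(BJ)/def2-SVP to PBE0-D3(BJ)/def2-TZVP//B3LYP-D3(BJ)/def2-SVP, in electronic energy in the gas phase, raises the barrier, counted from the reactant at its lowest located minimum, by 7.1 kcal/mol. In the third, going from B3LYP-D3(BJ)/def2-SVP to ωB97X-D/def2-SVP//B3LYP-D3(BJ)/def2-SVP, in electronic energy in the gas phase, raises the barrier, counted from the reactant at its lowest located minimum, by 5.5 kcal/mol.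

The continuum comes last. Here going from the gas phase to a conductor-like polarizable continuum model of acetonitrile at B3LYP-D3(BJ)/def2-SVP, in electronic energy, raises the barrier, counted from the reactant at its lowest located minimum, by 3.1 kcal/mol. The second model gives this result: going from the gas phase to the SMD (solvation model based on density) continuum model of acetonitrile at B3LYP-D3(BJ)/def2-SVP, in electronic energy, raises the barrier, counted from the reactant at its lowest located minimum, by 2.4 kcal/mol. In a further comparison, going from the gas phase to a conductor-like polarizable continuum model of toluene at B3LYP-D3(BJ)/def2-SVP, in electronic energy, raises the barrier, counted from the reactant at its lowest located minimum, by 1.7 kcal/mol. The second model again has its own result: going from the gas phase to the SMD (solvation model based on density) continuum model of toluene at B3LYP-D3(BJ)/def2-SVP, in electronic energy, moves the barrier, counted from the reactant at its lowest located minimum, by 0.7 kcal/mol: the two values count as about the same.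

Where does the step lead? The path has a reaction energy that comes to -26.9 kcal/mol in electronic energy between the minima at the two ends of the path at B3LYP-D3(BJ)/def2-SVP in the gas phase. The step has a reaction energy that comes to -17.8 kcal/mol in electronic energy between the minima at the two ends of the path at ωB97M-V/def2-TZVP//B3LYP-D3(BJ)/def2-SVP in the gas phase.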